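`COC(OC)[CH2:7][C:1]Cl`

Two methoxy groups sit on the carbon next to C7, which makes that carbon a dimethyl acetal centre, and a chlorine sits on C1. The reaction as drawn is `COC(OC)[CH2:7][C:1]Cl>>COC(OC)/[CH:7]=[CH:1]\Cl`. The step drawn here, read from left to right, is a 1,2-shift of hydrogen in a singlet carbene. On the left stands `COC([CH2:7][C:1]Cl)OC`, a chlorocarbene: C1 is the carbene carbon, drawn with two bonds and no hydrogen, and C7 is a methylene carbon that carries H7. On the right stands `COC(/[CH:7]=[CH:1]\Cl)OC`, an open-chain alkene with a chlorine on one end of its double bond and the acetal carbon on the other. One new bond appears on the product side, H7-C1. One bond is gone, H7-C7. C7-C1, drawn single on the left, rises to a double bond on the right. C1 now carries the former H7 beside its chlorine, and the drawing places the chlorine and the acetal carbon on the same side of that double bond. Geometries, harmonic frequencies and energies are all computed at B3LYP-D3(BJ)/def2-SVP in the gas phase; the class is one in which one molecule becomes another; both reaction energies are taken between the reactant and the product, each at its lowest located minimum, the reactant side's energy being taken off the product side's; free energies are for ideal gases at 298.15 K, each species at 1 atm. For this step the calculation gives a reaction energy of -60.1 kcal/mol in electronic energy and of -58.3 kcal/mol in free energy: its correction is +1.8 kcal/mol. +0.5 kcal/mol is the entropy term by itself: with the count of molecules unchanged, translation carries over and rotation nearly so; zero-point energy and thermal enthalpy make up the other +1.3 kcal/mol of the correction. Class aside, over 14,077 computed steps in which one molecule becomes another, none larger than 26 non-hydrogen atoms, the corrections have their median at 0.0 kcal/mol; -1.7 kcal/mol to +2.8 kcal/mol holds four in five; without a class to go by, the estimate is the electronic reaction energy itself, give or take 2.8 kcal/mol. +1.7 kcal/mol is the median correction of 117 counted steps of this one class; four in five of them lie from +0.3 kcal/mol to +2.8 kcal/mol; this step lies inside that range. On a further step of the class the estimate of the reaction energy in free energy is its electronic reaction energy plus 1.7 kcal/mol, give or take 1.4 kcal/mol, as far as that range reaches from the median; what the margin covers is the correction's spread, not the error of a reaction energy. On this step the coarser rule adds nothing: -60.1 kcal/mol against -58.3 kcal/mol computed, 1.8 kcal/mol apart, inside the coarser rule's margin of 2.8 kcal/mol. With the class known, -60.1 kcal/mol plus 1.7 kcal/mol comes to -58.4 kcal/mol, which leaves 0.1 kcal/mol to the computed -58.3 kcal/mol, inside the class's margin of 1.4 kcal/mol; the nearer estimate is the class's.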